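Start with what you can read off the drawing, `C[C:5](=O)[O:6]/[C:8](C)=[CH:1]\[C:9](c1ccccc1)=[O:7]>>C[C:5](=O)[O:7]/[C:9](c1ccccc1)=[CH:1]\[C:8](C)=[O:6]`. What sits on the reacting atoms in the left-hand structure? C5 is the carbonyl carbon of an acetyl group, and it is bonded to O6. O6 in turn stands on C8, which also carries a methyl group and is joined by a double bond to C1. C1 bears one hydrogen and connects to C9. C9 carries a phenyl group and is the carbonyl carbon of a ketone, with O7 as its oxygen. So the left-hand structure holds an enol ester and a ketone in one molecule. Look at the double bond between C8 and C1 as drawn: O6 and C9 stand on the same side of it.

Now go to the right-hand structure. Where is the acetyl group? It stands on O7. C5 has changed partners: it holds O7 and has let go of O6. O6 is now the oxygen of a ketone at C8, beside the methyl group, and O7 is the ester oxygen on C9, beside the phenyl group. The carbon-carbon double bond has changed place as well: it joined C8 and C1 on the left, and it joins C1 and C9 on the right.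

What kind of molecule do you end with? Again an enol ester and a ketone, with the two ends swapped. The methyl end has become the ketone end, and the phenyl end has become the enol ester end. O7 and C8 stand on the same side of the new double bond.

How high is the pass for this transfer?

Energies are electronic, at B3LYP-D3(BJ)/def2-SVP; the barrier is counted from the minimum at the reactant end of the path; each number in a solvent rests on single points at the gas-phase geometries and is set against the gas phase; 0.5 kcal/mol or less counts as about the same. In the calculation, the acetyl transfer has a barrier of 11.9 kcal/mol in the gas phase. Acetonitrile raises the barrier by 0.3 kcal/mol in the conductor-like model and lowers it by 0.1 kcal/mol in SMD: both count as about the same as in the gas phase. Toluene raises the barrier by 0.1 kcal/mol in the conductor-like model and lowers it by 0.3 kcal/mol in SMD: both count as about the same as in the gas phase. Between the two solvents in the conductor-like model the barrier differs by 0.2 kcal/mol, which counts as about the same. The charges are IAO charges. The labelled atoms are the acetyl carbon C5, the two oxygens O6 and O7, and the three carbons C8, C1 and C9 between those oxygens: O7-C5 forms, O6-C5 breaks, C9-C1 rises to a double bond, C8-O6 rises to a double bond, O7-C9 drops to a single bond and C1-C8 drops to a single bond. At the transition state the labelled atoms bear 0.13 e more charge, signs aside, than at the reactant end of the path. In every 100 steps computed alike whose labelled atoms bear over 0.10 e more charge, signs aside, at the transition state, acetonitrile in the conductor-like model lowers the barrier in 64, raises it in 16 and leaves it about the same in 20: this step belongs to the 20 with about the same barrier; in SMD acetonitrile leaves this step's barrier about the same.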